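`CC(=O)/[CH:7]=[N+:1](/C)[O-:3].CC(=O)OC[C:5]#[C:8]C`

I have to make two bonds here, C7-C8 and O3-C5, and the whole change is drawn like this: `CC(=O)/[CH:7]=[N+:1](/C)[O-:3].CC(=O)OC[C:5]#[C:8]C>>CC(=O)OC[C:5]1=[C:8](C)[C@H:7](C(C)=O)[N:1](C)[O:3]1`. The step drawn here, read from left to right, is a 1,3-dipolar cycloaddition of a nitrone to an alkyne. I take the nitrone first. N1 carries a methyl group, a double bond to C7 and a single bond to O3. N1 has the formal plus charge and O3 has the formal minus charge. C7 carries the acetyl group and one hydrogen. Now the alkyne. C5 carries the methylene group with the ester on it. C8 carries a methyl group. C8-C5 is drawn as a triple bond here.

Next I pair the ends. C7 joins C8, and O3 joins C5. So the oxygen lands on the alkyne carbon with the ester-bearing methylene, and C7 lands on the carbon with the methyl group. I walk round the drawn product: N1, O3, C5, C8, C7, and back to N1. That is a ring of five atoms. C8-C5 is a double bond in that ring. C7-N1 drops to a single bond. N1 now has three single bonds, to C7, to O3 and to its methyl group, and the formal charges are gone. The acetyl group and the ester group are drawn alike on both sides.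

That settles the structures. Now I fix my terms for the path. Unless the sentence names something else, read every energy as electronic energy at B3LYP-D3(BJ)/def2-SVP in the gas phase and every barrier as measured from the complex of the two partners. Also, bond orders are Wiberg bond orders in the IAO basis. The path runs in one stage.

Where does the transition state lie? 44% of the stretch of the path in which the bonds change lies before the transition state. How far have the two new bonds come there? The two forming bonds have made 33% of their change in bond order at the transition state, on average: by that measure (under 40% early, over 60% late) it is early; where it lies on the way, in per cent of the stretch, is another measure. How high is the climb to it? The calculation gives a 19.9 kcal/mol barrier at B3LYP-D3(BJ)/def2-SVP in the gas phase, in electronic energy, above the complex of the two partners. Right beside it stands a 20.6 kcal/mol barrier at ωB97M-V/def2-TZVP//B3LYP-D3(BJ)/def2-SVP in the gas phase, in electronic energy, above the complex of the two partners.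

I stay with the path and look at C7 and C8, and at O3 and C5. The point at 50% of the stretch of the path in which the bonds change has an electronic energy at B3LYP-D3(BJ)/def2-SVP in the gas phase of 19.4 kcal/mol above the complex of the two partners, with 2.12 Å for C7-C8 (bond order 0.41), 1.99 Å for O3-C5 (0.42). Then I go to the same two pairs of atoms once more, with the ring in view. The point at 99% of that stretch has an energy of -20.6 kcal/mol, with 1.57 Å for C7-C8 (bond order 0.92), 1.44 Å for O3-C5 (0.96).

From the point at 99% of that stretch the energy has 13.1 kcal/mol yet to fall to the minimum at the product end of the path. The step has a -33.7 kcal/mol reaction energy at B3LYP-D3(BJ)/def2-SVP in the gas phase, in electronic energy, between the minima at the two ends of the path.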